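Which bonds have to be made and which broken in `N#CC[N:3]=[N+:8]=[N-:4].C[Si](C)(C)OC[C:6]#[CH:1]>>C[Si](C)(C)OC[c:6]1[n:3](CC#N)[n:8][n:4][cH:1]1`? Two have to be made, N3-C6 and N4-C1, and nothing is drawn as breaking outright. N3 carries the cyanomethyl group, C6 carries the trimethylsilyloxymethyl group, and C1 carries a hydrogen. The product as drawn holds a ring of five atoms. As drawn, from left to right, this step is a 1,3-dipolar cycloaddition of an azide to an alkyne.

What has to be known before a barrier means anything? Which structures it rests on, and at which level its energy was taken. The saddle point and the minima on both sides were optimised at B3LYP-D3(BJ)/def2-SVP, and every other level in this account is a single point on those geometries. Two questions stay open. How high is the saddle point above the separated molecules? And how far does that number differ from level to level?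

The level is B3LYP-D3(BJ)/def2-SVP in the gas phase, the energies are given in electronic energy and a barrier is counted from the separated molecules, unless something else is named. On that footing the calculation arrives at a barrier of 5.4 kcal/mol at B3LYP-D3(BJ)/def2-SVP in the gas phase, in electronic energy, above the separated molecules. A sceptic now changes one thing at a time, starting with the basis set. The same functional with another basis set, on the same structures, yields a barrier of 11.0 kcal/mol at B3LYP-D3(BJ)/def2-TZVP//B3LYP-D3(BJ)/def2-SVP in the gas phase, in electronic energy, above the separated molecules. Keeping that basis set and taking another functional brings a barrier of 13.2 kcal/mol at ωB97M-V/def2-TZVP//B3LYP-D3(BJ)/def2-SVP in the gas phase, in electronic energy, above the separated molecules. Two further levels share a basis set of their own. The first of this pair comes to a barrier of 12.5 kcal/mol at M06-2X/6-311+G(d,p)//B3LYP-D3(BJ)/def2-SVP in the gas phase, in electronic energy, above the separated molecules. The second comes to a barrier of 12.2 kcal/mol at ωB97X-D/6-311+G(d,p)//B3LYP-D3(BJ)/def2-SVP in the gas phase, in electronic energy, above the separated molecules.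

What separates the two sides of the step? The same five levels have to be asked again. The geometry's own level returns a -81.0 kcal/mol reaction energy at B3LYP-D3(BJ)/def2-SVP in the gas phase, in electronic energy, between the separate, relaxed molecules of the two sides. The next single point returns a -71.1 kcal/mol reaction energy at B3LYP-D3(BJ)/def2-TZVP//B3LYP-D3(BJ)/def2-SVP in the gas phase, in electronic energy, between the separate, relaxed molecules of the two sides. Its partner on that basis set returns a -78.6 kcal/mol reaction energy at ωB97M-V/def2-TZVP//B3LYP-D3(BJ)/def2-SVP in the gas phase, in electronic energy, between the separate, relaxed molecules of the two sides. The remaining pair returns a -78.8 kcal/mol reaction energy at M06-2X/6-311+G(d,p)//B3LYP-D3(BJ)/def2-SVP in the gas phase, in electronic energy, between the separate, relaxed molecules of the two sides and a -80.5 kcal/mol reaction energy at ωB97X-D/6-311+G(d,p)//B3LYP-D3(BJ)/def2-SVP in the gas phase, in electronic energy, between the separate, relaxed molecules of the two sides.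

How large is each gap to the geometry's own barrier, taken in the same order? The basis set comes up for inspection again. From B3LYP-D3(BJ)/def2-SVP to B3LYP-D3(BJ)/def2-TZVP//B3LYP-D3(BJ)/def2-SVP the barrier, counted from the separated molecules, rises by 5.6 kcal/mol; both barriers are in electronic energy in the gas phase. With the second functional on that basis set, from B3LYP-D3(BJ)/def2-SVP to ωB97M-V/def2-TZVP//B3LYP-D3(BJ)/def2-SVP the barrier, counted from the separated molecules, rises by 7.8 kcal/mol; both barriers are in electronic energy in the gas phase. And what of the pair that shares the other basis set? For the first of them, from B3LYP-D3(BJ)/def2-SVP to M06-2X/6-311+G(d,p)//B3LYP-D3(BJ)/def2-SVP the barrier, counted from the separated molecules, rises by 7.1 kcal/mol; both barriers are in electronic energy in the gas phase. For the second, from B3LYP-D3(BJ)/def2-SVP to ωB97X-D/6-311+G(d,p)//B3LYP-D3(BJ)/def2-SVP the barrier, counted from the separated molecules, rises by 6.8 kcal/mol; both barriers are in electronic energy in the gas phase.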